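`C[SiH2:2][CH2:3]/[CH:1]=[CH:4]/c1ccc(F)cc1>>C[SiH2:2][C@H:4](c1ccc(F)cc1)[CH:1]=[CH2:3]`

`C[SiH2:2][CH2:3]/[CH:1]=[CH:4]/c1ccc(C(F)(F)F)cc1>>C[SiH2:2][C@@H:4](c1ccc(C(F)(F)F)cc1)[CH:1]=[CH2:3]`

Each of the two reactions drawn here, read from left to right, is a 1,3-silyl shift of an allylsilane.

The single change between the two structures is the substituent on the aromatic ring, at the position para to the ring carbon bound to C4: the 4-fluorophenyl member has a fluorine atom there, and the 4-(trifluoromethyl)phenyl member has a trifluoromethyl group. The two reactants are otherwise drawn alike. In each one, the silicon atom Si2 carries a methyl group and two hydrogens and is bonded to the methylene carbon C3. C3 is bonded to C1, and C1 is joined by a trans double bond to C4, which bears one hydrogen and the aryl ring.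

Both reactions make the same bond changes. Si2-C3 breaks and Si2-C4 forms, so the silicon ends up on the other end of the three-carbon allyl unit. C1-C4 drops to a single bond, and C3-C1 rises to a double bond. The aryl ring as a whole sits directly on C4, an atom that gains a bond. The varied fluorine atom or trifluoromethyl group sits further off, across the ring from that attachment point.

In each product, C3 is a terminal methylene carbon double-bonded to C1. C4 is now a stereocentre carrying one hydrogen, the aryl ring, the methylsilyl group and the vinyl unit.

The numbers compared are electronic energies in the gas phase; no lower barrier is named where the two lie within 1.0 kcal/mol; no structure is optimised anew for either level: the geometries are those of B3LYP-D3(BJ)/def2-SVP; both members' barriers are counted from the reactant at its lowest located minimum.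

The 4-fluorophenyl member comes to a barrier of 47.9 kcal/mol at B3LYP-D3(BJ)/def2-SVP, the 4-(trifluoromethyl)phenyl member to one of 46.8 kcal/mol, a gap of 1.1 kcal/mol with the 4-(trifluoromethyl)phenyl member as the lower.

At B3LYP-D3(BJ)/def2-TZVP one finds a barrier of 46.6 kcal/mol for the 4-fluorophenyl member and of 45.6 kcal/mol for the 4-(trifluoromethyl)phenyl member, a gap of 1.0 kcal/mol: too close to call.

From B3LYP-D3(BJ)/def2-SVP to B3LYP-D3(BJ)/def2-TZVP the 4-fluorophenyl member's barrier moves by -1.3 kcal/mol and the 4-(trifluoromethyl)phenyl member's by -1.2 kcal/mol; the gap between the two, counted as the 4-(trifluoromethyl)phenyl member's barrier less the 4-fluorophenyl member's, changes from -1.1 kcal/mol to -1.0 kcal/mol, by 0.1 kcal/mol.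

Over 245 counted pairs, made of 186 reactions of this class, a gap moves by 0.1 kcal/mol in the median where a barrier moves by 1.3 kcal/mol (sizes alone), and by 0.4 kcal/mol or less in eight pairs of ten; counted over the 158 pairs whose gap is called at B3LYP-D3(BJ)/def2-SVP: the same order at B3LYP-D3(BJ)/def2-TZVP in 149, the other order in none, too close to call in 9; this pair is among those counted.

Should a further pair of this class come up, take the gap at B3LYP-D3(BJ)/def2-SVP as the estimate of the gap at B3LYP-D3(BJ)/def2-TZVP, usually to within 0.4 kcal/mol; the barriers themselves move at least twice as far: 1.3 kcal/mol in the median against 0.1 kcal/mol; how true either level is lies outside these numbers.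

For this pair the gap's move is 0.1 kcal/mol: within the 0.4 kcal/mol of eight in ten; and the order that is called at B3LYP-D3(BJ)/def2-SVP cannot be called at B3LYP-D3(BJ)/def2-TZVP.

How often such an estimate holds was counted on some computed cases of the class; for further cases it may hold less often.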